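`O=[N+]([O-])[C:8](=[CH2:9])[CH2:7][O:6][C:1](C(F)(F)F)=[NH:2]`

N2-C9 to make, O6-C7 to break: that is the job in `O=[N+]([O-])[C:8](=[CH2:9])[CH2:7][O:6][C:1](C(F)(F)F)=[NH:2]>>O=[N+]([O-])[C:8]([CH2:9][NH:2][C:1](C(F)(F)F)=[O:6])=[CH2:7]`. On the left, C1 carries the trifluoromethyl group, a double bond to N2 and a single bond to O6, and O6 is bonded to the methylene carbon C7. C7 is joined to C8, which bears the nitro group and a double bond to the methylene end C9. On the right, N2 is attached to C9 and O6 has lost C7. Reading the drawing along the chain, C1-O6 rises to a double bond and N2-C1 drops to a single bond, so the carbon bearing the trifluoromethyl group ends up as a carbonyl. Likewise C7-C8 rises to a double bond and C8-C9 drops to a single bond, so the double bond at C8 now reaches C7 in place of C9.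

The step drawn here, read from left to right, is a [3,3]-sigmatropic rearrangement of an allylic imidate to an amide (the Overman type).

In the calculation, the saddle point holds N2, C1, O6, C7, C8 and C9 in a ring of six atoms, lying roughly as in the chair form of cyclohexane. That saddle point and the minima on both sides were optimised at B3LYP-D3(BJ)/def2-SVP, and every other level here is a single point on those structures.

A chemist planning this step has plain questions. How high is the barrier? What is the energy balance between the two ends? How far do those two numbers differ from one level to the next?

Here the level is B3LYP-D3(BJ)/def2-SVP in the gas phase, energies are told in electronic energy and a barrier is measured from the reactant at its lowest located minimum, save where something else is named. The way over the saddle point costs a 22.1 kcal/mol barrier above the reactant at its lowest located minimum, in electronic energy at B3LYP-D3(BJ)/def2-SVP in the gas phase. From reactant to product, the step comes with a reaction energy that comes to -21.3 kcal/mol between the reactant and the product, each at its lowest located minimum, in electronic energy at B3LYP-D3(BJ)/def2-SVP in the gas phase.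

The next level keeps the functional and swaps the basis set, and this single point returns a 21.7 kcal/mol barrier above the reactant at its lowest located minimum, in electronic energy at B3LYP-D3(BJ)/6-31G(d)//B3LYP-D3(BJ)/def2-SVP in the gas phase. For the two ends of the step it returns a reaction energy that comes to -20.3 kcal/mol between the reactant and the product, each at its lowest located minimum, in electronic energy at B3LYP-D3(BJ)/6-31G(d)//B3LYP-D3(BJ)/def2-SVP in the gas phase. Set against B3LYP-D3(BJ)/def2-SVP, B3LYP-D3(BJ)/6-31G(d)//B3LYP-D3(BJ)/def2-SVP moves the barrier, counted from the reactant at its lowest located minimum, by 0.4 kcal/mol: the two values count as about the same; both barriers are in electronic energy in the gas phase.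

The last level swaps both functional and basis set, and here the climb comes out as a 26.0 kcal/mol barrier above the reactant at its lowest located minimum, in electronic energy at M06-2X/6-311+G(d,p)//B3LYP-D3(BJ)/def2-SVP in the gas phase. The two ends of the step stand at a reaction energy that comes to -19.0 kcal/mol between the reactant and the product, each at its lowest located minimum, in electronic energy at M06-2X/6-311+G(d,p)//B3LYP-D3(BJ)/def2-SVP in the gas phase. Set against B3LYP-D3(BJ)/def2-SVP, M06-2X/6-311+G(d,p)//B3LYP-D3(BJ)/def2-SVP raises the barrier, counted from the reactant at its lowest located minimum, by 3.9 kcal/mol; both barriers are in electronic energy in the gas phase.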